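The forecaster could see the two drawn structures, `[H]/N=C(/[N:2]=[CH2:6])[C:9](C)=[C:4](N)[NH2:8]` and `[H]/[N:8]=[C:4](\N)[C:9]1(C)/C(=N\[H])[N:2]1[CH3:6]`, and the list of bonds that change. It could see no energy, no distance and no bond order. From the drawings alone this much is plain. H8 sits on N8 at the start and on C6 at the end. The N8-H8 bond breaks. The C6-H8 bond forms. The C9-N2 bond forms as well, and a ring of three atoms closes in the product. The labelled reaction is `[H]/N=C(/[N:2]=[CH2:6])[C:9](C)=[C:4](N)[NH2:8]>>[H]/N=C1/[N:2]([CH3:6])[C:9]1(C)/[C:4](N)=[N:8]/[H]`.

How would the electrons move? The forecaster pictured one long push from N8 through C4, C9 and N2 out to C6. It reasoned that the hydrogen would travel essentially as a proton.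

What should this cost? The forecaster argued that a methylene carbon should be a poor acceptor for a proton compared with nitrogen. It reasoned that the framework would also have to bring C9 close to N2 during the transfer. It thought that the small ring and the loss of conjugation would place the product above the reactant. The forecaster concluded that the barrier should be expensive for these two reasons.

Where should the transition state lie? The forecaster inferred that it would look like the product, that the ring-closing bond should be substantially made there, and that the hydrogen should stand well over toward C6.

What does the saddle point look like? The calculation gives 1.30 Å for C6-H8 and 2.05 Å for C9-N2 and 1.41 Å for N8-H8 at the transition state. For reference, the calculation puts N8-H8 at 1.01 Å at the reactant end of the path, and it puts C6-H8 at 1.10 Å at the product end of the path and C9-N2 at 1.49 Å. The reacting atoms form a ring of six atoms at the saddle point, which has a single imaginary frequency of 1313i cm-1.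

Which stretches carry that mode? In the calculation, of the stretching of the three forming and breaking bonds in the imaginary mode, N8-H8 makes up 55%, and of the stretching of the three forming and breaking bonds in the imaginary mode, C6-H8 makes up 44%. For the ring closure, of the stretching of the three forming and breaking bonds in the imaginary mode, C9-N2 makes up 1%.

How far have the bonds changed? A convention comes before the answer: the charges are IAO charges and the bond orders are of Wiberg's kind, in the IAO basis, at B3LYP-D3(BJ)/def2-SVP. The calculation gives a C6-H8 bond order of 0.53 at the transition state, a C9-N2 bond order of 0.42 and an N8-H8 bond order of 0.37. On the hydrogen's two bonds, at the transition state, N8-H8 and C6-H8 are about equally far along. Over all three, the three forming and breaking bonds have made 54% of their change in bond order on average at the transition state, and the calculation gives a synchronicity of 0.92 at the transition state. As for the course of the change, along the path the bonds change in one stage.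

What charge does the moving hydrogen carry? The calculation assigns a charge of 0.26 e on H8 at the reactant end of the path and a charge of 0.18 e on H8 at the transition state. The carbon that receives it has a charge of -0.07 e on C6 at the reactant end of the path and a charge of -0.28 e on C6 at the transition state.

How high is the climb? For the energies, the level is ωB97M-V/def2-TZVP//B3LYP-D3(BJ)/def2-SVP in the gas phase and the energies are given in electronic energy, unless something else is named; a barrier is counted from the minimum at the reactant end of the path. The calculation gives a barrier of 51.1 kcal/mol in electronic energy above the minimum at the reactant end of the path at ωB97M-V/def2-TZVP//B3LYP-D3(BJ)/def2-SVP in the gas phase. Across the whole step it gives a reaction energy of 17.5 kcal/mol in electronic energy between the minima at the two ends of the path at ωB97M-V/def2-TZVP//B3LYP-D3(BJ)/def2-SVP in the gas phase.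

Now the verdicts, item by item. On the hydrogen's new bond: the blind forecast of 1.35 Å for C6-H8 at the transition state came out 0.05 Å too long, which counts as a hit. On the ring closure: the forecast of 1.95 Å for C9-N2 came out 0.10 Å too short, which counts as a hit. On the place of the saddle point along the path: the blind forecast that the transition state would be late does not hold: this is a central transition state. On the barrier: the blind forecast of 42.0 kcal/mol for the barrier in electronic energy above the minimum at the reactant end of the path at ωB97M-V/def2-TZVP//B3LYP-D3(BJ)/def2-SVP in the gas phase came out 9.1 kcal/mol too low.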